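Bonds to make and break, by atom label, in `[F:2][C:1][F:6].CC[C:3]#[C:8]C(=O)OC>>CC[C:3]1=[C:8](C(=O)OC)[C@:1]1([F:2])[F:6]`: C1-C3 and C1-C8 are the two to make, and the list of bonds to break is empty. As drawn, from left to right, this step is an addition of a singlet carbene to an alkyne (a cyclopropene forms). On the left stand two separate molecules. One is the carbene, in which C1 is bonded to F2 and F6 and to nothing else; it has two bonds and carries no formal charge. The other is the alkyne, an open chain in which C3 and C8 share the triple bond. C3 carries an ethyl group. C8 carries a methyl ester group, joined through its carbonyl carbon. Neither alkyne carbon bears a hydrogen. On the right stands one molecule, the cyclopropene, with a three-membered ring of C1, C3 and C8. C1-C3 and C1-C8 are the new bonds of that ring. C3-C8 is a triple bond on the left and a double bond in the ring on the right. C1 is the saturated ring carbon, with four single bonds: to C3, C8, F2 and F6. The carbonyl carbon of the ester is attached to a doubly bonded ring carbon on the product side. Reaction energies are differences between the separate, relaxed molecules of the two sides; all energies are electronic energies in the gas phase; the two levels differ in how the energy is computed, not in the structures: the geometries are those of B3LYP-D3(BJ)/def2-SVP. For this step the calculation gives a reaction energy of -53.4 kcal/mol at B3LYP/def2-SVP and of -57.2 kcal/mol at B3LYP-D3(BJ)/def2-SVP; that is a shift of -3.8 kcal/mol. In this class, with 239 steps counted, the same change of level shifts the reaction energy by -4.7 kcal/mol in the median, by -7.8 kcal/mol to -3.3 kcal/mol in eight of ten; this step is among those counted and lies inside that span. On a further step of the class, the reaction energy at B3LYP-D3(BJ)/def2-SVP is estimated as the one at B3LYP/def2-SVP less 4.7 kcal/mol, with a margin of 3.1 kcal/mol, as far as that span reaches from the median; the margin tells how well the one level can stand in for the other in this class, not how accurate either is. For this step the rule yields -53.4 kcal/mol less 4.7 kcal/mol, that is -58.1 kcal/mol; the value computed at B3LYP-D3(BJ)/def2-SVP is -57.2 kcal/mol, a gap of 0.9 kcal/mol, inside the margin. With the geometries unchanged, a better level, ωB97M-V/def2-TZVP, gives this step a reaction energy of -51.2 kcal/mol.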